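Look at the reaction as drawn: `O=C(C(F)(F)F)/[CH:1]=[S+:5]/[O-:2].FC(F)(F)C[C:7]#[CH:4]>>O=C(C(F)(F)F)[C@H:1]1[S:5][O:2][CH:4]=[C:7]1CC(F)(F)F`. What sits on the reacting atoms? C1 carries one hydrogen and a carbonyl group that ends in a trifluoromethyl group, and it is double-bonded to S5, which carries O2. In the other molecule, C4 carries only its hydrogen, and C7 carries a methylene group. In this member that methylene group bears a trifluoromethyl group. Now make the one change: the ethoxy member takes `C#CCOCC` as its partner for the same `O=C(/C=[S+]/[O-])C(F)(F)F`.

Where does the change sit? The varied group stands on the methylene carbon, one atom away from C7, and C7 gains a bond. Two bonds form, C1-C7 and O2-C4, C4-C7 drops from a triple to a double bond, and C1-S5 drops to a single bond. The product `O=C([C@H]1SOC=C1CC(F)(F)F)C(F)(F)F` has a ring of five atoms.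

So you have three open questions. What does the change do to the barrier? Does it touch one new bond and leave the other alone? And where does the step end?

You need a common footing for the energies: unless something else is named, an energy here is an electronic energy at ωB97M-V/def2-TZVP on geometries from B3LYP-D3(BJ)/def2-SVP in the gas phase and a barrier is counted from the separated molecules. Now the barrier: from the trifluoromethyl member to the ethoxy member the barrier in electronic energy above the separated molecules at ωB97M-V/def2-TZVP//B3LYP-D3(BJ)/def2-SVP in the gas phase goes down by 2.3 kcal/mol, from 22.7 kcal/mol to 20.4 kcal/mol.

Turn to the two transition states. The trifluoromethyl member has its reacting atoms in a ring of five atoms, s-trans at the carbonyl group on C1. The ethoxy member has a ring of five atoms, s-trans at that same group. The bond to ask about is C1-C7, on the carbon that carries the methylene group, and then O2-C4. You will judge their progress by bond orders, and the bond orders are of Wiberg's kind, in the IAO basis, at B3LYP-D3(BJ)/def2-SVP. Which new bond has come further in each member? O2-C4 and C1-C7 are about equally far along at the transition state of the trifluoromethyl member, and at the transition state of the ethoxy member, C1-C7 and O2-C4 are about equally far along. And side by side? The two members are about the same in the mean share of their change in bond order that the two forming bonds have made, the share of its change in bond order that C1-C7 has made, the share of its change in bond order that O2-C4 has made and the synchronicity, all at the transition state. Where on the path does the saddle point stand? The transition state is early in both members.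

Where does the step end? The reaction energy in electronic energy between the separate, relaxed molecules of the two sides at ωB97M-V/def2-TZVP//B3LYP-D3(BJ)/def2-SVP in the gas phase for the ethoxy member, -56.5 kcal/mol, is lower than that for the trifluoromethyl member, -54.0 kcal/mol.

Is the effect on the barrier tied to one method? For you to weigh, the barrier in electronic energy above the separated molecules at B3LYP-D3(BJ)/def2-SVP in the gas phase for the ethoxy member, 8.2 kcal/mol, is lower than that for the trifluoromethyl member, 10.7 kcal/mol.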